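The structures of this step are `N#Cc1ccc([C@H:1]2[CH:5]=[CH:3][S:7]2)cc1>>N#Cc1ccc(/[CH:1]=[CH:5]/[CH:3]=[S:7])cc1`. The reactant holds a four-membered ring. In that ring, C1 carries one hydrogen and a phenyl ring that bears a cyano group para to C1, and C1 is bonded to S7 and to C5. C5 and C3 are joined by the double bond of the ring, each with one hydrogen, and S7 closes the ring between C3 and C1. S7-C1 breaks. On the right, an open chain runs from the phenyl ring through C1, C5 and C3 to S7. C5-C1 rises to a double bond, C3-C5 drops to a single bond and S7-C3 rises to a double bond. The step drawn here, read from left to right, is a four-electron ring opening of a 2H-thiete.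

The saddle point and the minima on both sides were optimised at B3LYP-D3(BJ)/def2-SVP; each further level named below is a single point on those structures. How high is the barrier to breaking S7-C1 at the level of the geometry, and what is the reaction energy there? What does each further level give for this same saddle point, and how far does its barrier lie from that first value?

Here the level is B3LYP-D3(BJ)/def2-SVP in the gas phase, energies are told in electronic energy and a barrier is measured from the reactant at its lowest located minimum, save where something else is named. For the ring opening, the calculation gives a 15.8 kcal/mol barrier at B3LYP-D3(BJ)/def2-SVP in the gas phase, in electronic energy, above the reactant at its lowest located minimum. The step comes with a reaction energy of -13.7 kcal/mol at B3LYP-D3(BJ)/def2-SVP in the gas phase, in electronic energy, between the reactant and the product, each at its lowest located minimum.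

The next level changes the basis set alone, and it gives a 15.6 kcal/mol barrier at B3LYP-D3(BJ)/def2-TZVP//B3LYP-D3(BJ)/def2-SVP in the gas phase, in electronic energy, above the reactant at its lowest located minimum, along with a reaction energy of -13.4 kcal/mol at B3LYP-D3(BJ)/def2-TZVP//B3LYP-D3(BJ)/def2-SVP in the gas phase, in electronic energy, between the reactant and the product, each at its lowest located minimum. From B3LYP-D3(BJ)/def2-SVP to B3LYP-D3(BJ)/def2-TZVP//B3LYP-D3(BJ)/def2-SVP the barrier, counted from the reactant at its lowest located minimum, moves by 0.2 kcal/mol: the two values count as about the same; both barriers are in electronic energy in the gas phase.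

Another functional comes in now, with two basis sets in turn. One single point with it yields a 22.0 kcal/mol barrier at M06-2X/6-31G(d)//B3LYP-D3(BJ)/def2-SVP in the gas phase, in electronic energy, above the reactant at its lowest located minimum, along with a reaction energy of -9.4 kcal/mol at M06-2X/6-31G(d)//B3LYP-D3(BJ)/def2-SVP in the gas phase, in electronic energy, between the reactant and the product, each at its lowest located minimum. From B3LYP-D3(BJ)/def2-SVP to M06-2X/6-31G(d)//B3LYP-D3(BJ)/def2-SVP the barrier, counted from the reactant at its lowest located minimum, rises by 6.2 kcal/mol; both barriers are in electronic energy in the gas phase. The other yields a 23.0 kcal/mol barrier at M06-2X/def2-TZVP//B3LYP-D3(BJ)/def2-SVP in the gas phase, in electronic energy, above the reactant at its lowest located minimum, along with a reaction energy of -8.0 kcal/mol at M06-2X/def2-TZVP//B3LYP-D3(BJ)/def2-SVP in the gas phase, in electronic energy, between the reactant and the product, each at its lowest located minimum. From B3LYP-D3(BJ)/def2-SVP to M06-2X/def2-TZVP//B3LYP-D3(BJ)/def2-SVP the barrier, counted from the reactant at its lowest located minimum, rises by 7.2 kcal/mol; both barriers are in electronic energy in the gas phase.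

The third functional also comes with two basis sets. Its single points give a 22.6 kcal/mol barrier at ωB97X-D/def2-SVP//B3LYP-D3(BJ)/def2-SVP in the gas phase, in electronic energy, above the reactant at its lowest located minimum, along with a reaction energy of -8.2 kcal/mol at ωB97X-D/def2-SVP//B3LYP-D3(BJ)/def2-SVP in the gas phase, in electronic energy, between the reactant and the product, each at its lowest located minimum. From B3LYP-D3(BJ)/def2-SVP to ωB97X-D/def2-SVP//B3LYP-D3(BJ)/def2-SVP the barrier, counted from the reactant at its lowest located minimum, rises by 6.8 kcal/mol; both barriers are in electronic energy in the gas phase. The remaining level gives a 23.0 kcal/mol barrier at ωB97X-D/def2-TZVP//B3LYP-D3(BJ)/def2-SVP in the gas phase, in electronic energy, above the reactant at its lowest located minimum, along with a reaction energy of -7.4 kcal/mol at ωB97X-D/def2-TZVP//B3LYP-D3(BJ)/def2-SVP in the gas phase, in electronic energy, between the reactant and the product, each at its lowest located minimum. From B3LYP-D3(BJ)/def2-SVP to ωB97X-D/def2-TZVP//B3LYP-D3(BJ)/def2-SVP the barrier, counted from the reactant at its lowest located minimum, rises by 7.2 kcal/mol; both barriers are in electronic energy in the gas phase.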